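`Br[C:1]#[N+:6][O-:3].CO/[CH:2]=[CH:8]/C=O`

What has to be known before a barrier can be trusted? To begin with, where the bonds change. At the saddle point the reacting atoms form a ring of five: C1, N6 and O3 from `Br[C:1]#[N+:6][O-:3]`, C2 and C8 from `CO/[CH:2]=[CH:8]/C=O`. In the drawn reactant, C1 bears the bromine and is triply bonded to N6, which carries a formal positive charge; O3 carries the negative one. In the other molecule C2 bears the methoxy group and C8 the aldehyde group, with a double bond between them. Two bonds form: C1-C8 is a new bond, and O3-C2 closes the cycle. C1-N6 drops to a double bond and C8-C2 drops to a single bond. The product `CO[C@H]1ON=C(Br)[C@@H]1C=O` is a five-membered heterocycle with bromine, aldehyde and methoxy groups on three neighbouring carbon atoms.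

So much can be read from the structures. How high is the saddle point, and how does that number depend on the level that supplies it? A convention is needed before any energy is quoted: what follows is electronic energy at B3LYP-D3(BJ)/def2-SVP in the gas phase wherever nothing else is named, with each barrier counted from the separated molecules. The saddle point and the minima were optimised at B3LYP-D3(BJ)/def2-SVP; every other level is a single point on those geometries.

What does the geometry's own level say? The calculation finds a 5.7 kcal/mol barrier in electronic energy above the separated molecules at B3LYP-D3(BJ)/def2-SVP in the gas phase. For the whole step it returns a -44.2 kcal/mol reaction energy in electronic energy between the separate, relaxed molecules of the two sides at B3LYP-D3(BJ)/def2-SVP in the gas phase.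

What comes of the same basis set at B3LYP/def2-SVP? Here the step has a 12.2 kcal/mol barrier in electronic energy above the separated molecules at B3LYP/def2-SVP//B3LYP-D3(BJ)/def2-SVP in the gas phase. Against the geometry's own level, in electronic energy in the gas phase, the change from B3LYP-D3(BJ)/def2-SVP to B3LYP/def2-SVP//B3LYP-D3(BJ)/def2-SVP raises the barrier, counted from the separated molecules, by 6.5 kcal/mol. The product side comes with a -38.1 kcal/mol reaction energy in electronic energy between the separate, relaxed molecules of the two sides at B3LYP/def2-SVP//B3LYP-D3(BJ)/def2-SVP in the gas phase.

And the remaining level, M06-2X/def2-TZVP? Its single points yield a 14.6 kcal/mol barrier in electronic energy above the separated molecules at M06-2X/def2-TZVP//B3LYP-D3(BJ)/def2-SVP in the gas phase, and beside it stands a -48.1 kcal/mol reaction energy in electronic energy between the separate, relaxed molecules of the two sides at M06-2X/def2-TZVP//B3LYP-D3(BJ)/def2-SVP in the gas phase. How large is the shift this time? As computed, in electronic energy in the gas phase, the change from B3LYP-D3(BJ)/def2-SVP to M06-2X/def2-TZVP//B3LYP-D3(BJ)/def2-SVP raises the barrier, counted from the separated molecules, by 8.9 kcal/mol.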